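`C[C:2]#[N+:4][C-:8](c1c(F)c(F)c(F)c(F)c1F)[CH:7]=[C:1](C)[CH3:10]>>C/[CH:2]=[N:4]/[C:8](c1c(F)c(F)c(F)c(F)c1F)=[CH:7]\[C:1](C)=[CH2:10]`

`C[C:2]#[N+:4][C-:8](c1ccc(Cl)cc1)[CH:7]=[C:1](C)[CH3:10]>>C/[CH:2]=[N:4]/[C:8](c1ccc(Cl)cc1)=[CH:7]\[C:1](C)=[CH2:10]`

One class holds both reactions shown: taken from left to right as drawn, either one is a [1,6] shift of hydrogen from a methyl group, cis to the dipole on the far carbon of the vinyl group, to the nitrile carbon of a C-vinyl nitrile ylide, giving a 2-azatriene.

The single change between the two structures is the aryl group on C8: a pentafluorophenyl ring in the pentafluorophenyl member, a 4-chlorophenyl ring in the 4-chlorophenyl member. The fluorines fill all five free ring positions; the chlorine stands on the ring carbon opposite the one bonded to C8, and the ring keeps four hydrogens.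

Left-hand side, both members: the ylide, with a positive charge drawn on N4 and a negative charge on C8. C8 carries the aryl ring and the vinyl carbons C7 and C1. C1 carries two methyl groups; C10 is the carbon of one of them, and H10 is one of its hydrogens. Right-hand side, both members: the uncharged azatriene, with a methylene end at C10.

The bond changes are the same in both members. H10-C2 is a new bond and H10-C10 is lost. C10-C1 rises to a double bond, C7-C8 rises to a double bond, and C1-C7 drops to a single bond. The triple bond drawn between carbon and nitrogen on the left-hand side is a double bond on the right-hand side, and both formal charges are gone.

On both sides the aryl ring is bonded to C8, an atom of C7-C8, one of the changing bonds. Seen from the bonds to H10, C8 is further off: N4 lies between it and C2, and C7 and C1 lie between it and C10. The fluorines and the chlorine sit on the ring, further off again.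

What is compared throughout is the electronic reaction energy in the gas phase; both reaction energies are defined alike: the difference between the reactant and the product, each at its lowest located minimum, with the left-hand side subtracted; two reaction energies within 1.0 kcal/mol of each other are too close to call; otherwise the more negative one is named as the lower; reactants and products keep the structures optimised at B3LYP-D3(BJ)/def2-SVP, at whichever level their energy is computed.

Taken at M06-2X/def2-TZVP, the reaction energy is -22.3 kcal/mol in the pentafluorophenyl member's case and -21.3 kcal/mol in the 4-chlorophenyl member's: a difference of 1.0 kcal/mol, too close to call.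

At ωB97M-V/def2-TZVP the pentafluorophenyl member shows a reaction energy of -24.5 kcal/mol, the 4-chlorophenyl member one of -23.0 kcal/mol: a difference of 1.5 kcal/mol, and the pentafluorophenyl member lies lower.

The 4-chlorophenyl member's reaction energy less the pentafluorophenyl member's equals the energy of an exchange on paper, in which the 4-chlorophenyl member's reaction runs forwards and the pentafluorophenyl member's backwards.

The shifts from M06-2X/def2-TZVP to ωB97M-V/def2-TZVP are -2.2 kcal/mol (the pentafluorophenyl member) and -1.7 kcal/mol (the 4-chlorophenyl member); the difference between the two changes by 0.5 kcal/mol, from +1.0 kcal/mol to +1.5 kcal/mol.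

For this class the count runs over 123 pairs, which draw on 113 reactions: the median shift of a reaction energy is 1.0 kcal/mol in size, the median change of a difference 0.4 kcal/mol; eight in ten differences change by 0.6 kcal/mol or less; 85 pairs can be ranked at M06-2X/def2-TZVP, and at ωB97M-V/def2-TZVP the ranking is unchanged in 70, reversed in none and lost, as too close, in 15; this pair was itself counted for the class.

For one more pair from the class, take the difference as it stands at M06-2X/def2-TZVP and use that value at ωB97M-V/def2-TZVP: eight pairs out of ten stay within 0.6 kcal/mol; the ranking is kept in 70 of 85 ranked pairs; for a single reaction energy the median shift is 1.0 kcal/mol: at least twice a difference's 0.4 kcal/mol; the 0.6 kcal/mol reflects how the differences scatter, not how accurate either level is.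

For this pair the rule is off by 0.5 kcal/mol, a miss within the 0.6 kcal/mol that covers eight pairs in ten; and a ranking is possible at ωB97M-V/def2-TZVP (the pentafluorophenyl member lower) but not at M06-2X/def2-TZVP.

How often such an estimate holds was counted on some computed cases of the class; for further cases it may hold less often.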